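`CC(C)O[C:8](=[O:1])[CH:5]=[C:3]=[O:6].C[C:7](CF)=[O:4]`

The bonds that have to be made are O1-C7 and C3-O4, in the reaction `CC(C)O[C:8](=[O:1])[CH:5]=[C:3]=[O:6].C[C:7](CF)=[O:4]>>CC(C)O[C:8]1=[CH:5][C:3](=[O:6])[O:4][C@:7](C)(CF)[O:1]1`.

The step drawn here, read from left to right, is a [4+2] cycloaddition of an alpha-oxoketene with a carbonyl compound to a 1,3-dioxin-4-one.

Read from the drawing, the ketene end of `CC(C)O[C:8](=[O:1])[CH:5]=[C:3]=[O:6]` is C3, which carries O6 and stands double-bonded to C5; C5 bears a hydrogen and is joined to C8, and C8 carries O1 and the isopropoxy group. In `C[C:7](CF)=[O:4]` the carbonyl pair is C7 and O4, and C7 also carries a methyl group and a fluoromethyl group. C3 and C7 are the two carbons that take on new oxygen neighbours, O4 at C3 and O1 at C7.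

Nothing in the drawing breaks outright. O1-C8 drops to a single bond, C7-O4 drops to a single bond and C5-C3 drops to a single bond, and C8-C5 rises to a double bond. The drawn product `CC(C)O[C:8]1=[CH:5][C:3](=[O:6])[O:4][C@:7](C)(CF)[O:1]1` holds a six-membered ring. That ring runs through O1, C8, C5, C3, O4 and C7. The isopropoxy group stays on C8, and C7 bears O1, O4, the methyl group and the fluoromethyl group.

The drawing leaves three matters open: where the transition state lies on the path, how high it stands, and how far the two forming bonds have come there.

For the path, what follows is electronic energy at B3LYP-D3(BJ)/def2-SVP in the gas phase, with each barrier counted from the complex of the two partners, wherever nothing else is named. Further, bond orders are Wiberg bond orders in the IAO basis and charges are IAO charges.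

The two pairs to look at are O1 with C7 and C3 with O4: the point at 1% of the stretch of the path in which the bonds change has an electronic energy at B3LYP-D3(BJ)/def2-SVP in the gas phase of 4.5 kcal/mol above the complex of the two partners, with 2.46 Å for O1-C7 (bond order 0.04), 2.42 Å for C3-O4 (0.07).

Where does the transition state lie? The transition state lies at 54% of the stretch of the path in which the bonds change.

How high does the path stand at that point? The climb comes out as a barrier of 7.6 kcal/mol at B3LYP-D3(BJ)/def2-SVP in the gas phase, in electronic energy, above the complex of the two partners. Beside it stands a barrier of 11.5 kcal/mol at ωB97M-V/def2-TZVP//B3LYP-D3(BJ)/def2-SVP in the gas phase, in electronic energy, above the complex of the two partners.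

How far have the two forming bonds come at the transition state? The two forming bonds have made 31% of their change in bond order at the transition state, on average: by that measure (under 40% early, over 60% late) it is early; where it lies on the way, in per cent of the stretch, is another measure.

Along the path the bonds change in one stage.

Then, for the same two pairs of atoms, O1 with C7 and C3 with O4, the point at 98% of the stretch of the path in which the bonds change has an electronic energy at B3LYP-D3(BJ)/def2-SVP in the gas phase of 6.9 kcal/mol below the complex of the two partners, with 1.51 Å for O1-C7 (bond order 0.81), 1.43 Å for C3-O4 (0.88).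

The point at 98% of that stretch is not the path's end: its energy stands 4.5 kcal/mol above the minimum at the product end of the path. The calculation gives a reaction energy of -11.4 kcal/mol at B3LYP-D3(BJ)/def2-SVP in the gas phase, in electronic energy, between the minima at the two ends of the path.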